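At the reactant end of the path no bond has started to change, so the structures are all there is to go on, and a sceptic starts by reading them atom by atom. The step as drawn is `COc1cccc([N+:4](=[CH2:9])[C-:5](C#N)[C:6](C)=[O:1])c1>>COc1cccc([N:4]2[CH2:9][O:1][C:6](C)=[C:5]2C#N)c1`. On the left, N4 bears the formal positive charge; it is double-bonded to the methylene carbon C9, bonded to the aryl ring with its methoxy group, and bonded to C5. C5 bears the formal negative charge and holds the cyano group and C6. C6 carries a methyl group and is double-bonded to O1. Read along the chain from O1 and the atoms run C6, C5, N4, C9, an open chain with its two ends unjoined.

The step drawn here, read from left to right, is a ring closure of an acyl azomethine ylide to a 4-oxazoline.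

On the right, both formal charges are gone and a five-membered ring stands there, with one nitrogen and one oxygen in it. The drawing asks for these changes. C9-O1 is the new bond. N4-C9 drops to a single bond, C6-O1 drops to a single bond, and C5-C6 rises to a double bond. That is a list from a drawing. Energies and bond orders belong to the calculation alone, and their terms come first. Energies are given in electronic energy at B3LYP-D3(BJ)/def2-SVP in the gas phase and a barrier is counted from the minimum at the reactant end of the path, unless something else is named. Bond orders are Wiberg bond orders in the IAO basis and charges are IAO charges.

Take the pair that has to meet, C9 and O1. How far apart do they stand on the way up, and where does the energy stand there? 25% into the stretch of the path in which the bonds change, the electronic energy at B3LYP-D3(BJ)/def2-SVP in the gas phase stands at 5.1 kcal/mol above the minimum at the reactant end of the path; C9-O1 is 2.28 Å long (bond order 0.21).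

Where does the transition state lie? The transition state is reached at 45% of the stretch of the path in which the bonds change.

How high is that top? The calculation gives a 5.9 kcal/mol barrier at B3LYP-D3(BJ)/def2-SVP in the gas phase, in electronic energy, above the minimum at the reactant end of the path. A check at a second level gives a 4.6 kcal/mol barrier at ωB97M-V/def2-TZVP//B3LYP-D3(BJ)/def2-SVP in the gas phase, in electronic energy, above the minimum at the reactant end of the path.

How much of its change has C9-O1 made at the transition state? At the transition state the forming bond stands at 32% of its change in bond order; under 40% counts as early and over 60% as late, so it is early; the per cent of the stretch measures something else, the place on the way. The path runs in one stage.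

Where does C9-O1 reach the middle of its change? C9-O1 reaches half of its change at 58% of the stretch of the path in which the bonds change.

And past the top, how long is C9-O1, and where does the energy stand? 96% into the stretch of the path in which the bonds change, the electronic energy at B3LYP-D3(BJ)/def2-SVP in the gas phase stands at 6.4 kcal/mol below the minimum at the reactant end of the path; C9-O1 is 1.47 Å long (bond order 0.89). For the whole step the calculation finds a -8.2 kcal/mol reaction energy at B3LYP-D3(BJ)/def2-SVP in the gas phase, in electronic energy, between the minima at the two ends of the path.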